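`C[B:9](C)[O:8][CH:2]=[CH2:4].C[C@H](Cl)[CH:3]=[O:7]`

In a ring of six atoms, B9, O8, C2, C4, C3 and O7, the bonds change in the step `C[B:9](C)[O:8][CH:2]=[CH2:4].C[C@H](Cl)[CH:3]=[O:7]>>C[C@H](Cl)[C@@H:3]([CH2:4][CH:2]=[O:8])[O:7][B:9](C)C`. The step drawn here, read from left to right, is an aldol addition of a boron enolate to an aldehyde over a ring of six in which boron passes from the enolate's oxygen to the aldehyde's. The reactant side holds two molecules. The enolate is a two-carbon unit: C2 carries O8, C4 is a methylene end, and O8 carries B9, which bears two methyl groups. The aldehyde has C3 as its carbonyl carbon and O7 as its carbonyl oxygen; the carbon next to C3 is a stereocentre that bears the chlorine and a methyl group. The product side holds one molecule, again an aldehyde, with C2 and O8 as its carbonyl group. Its chain runs from C2 through C4 to C3 and on to the chlorine-bearing carbon, and O7 links C3 to the dimethylboron group. Two bonds are new on the product side: C4-C3 forms between the methylene end of the enolate and the carbonyl carbon of the aldehyde, and B9-O7 forms between boron and the aldehyde's oxygen. O8-B9 breaks. C2-O8 rises to a double bond, C4-C2 drops to a single bond, and O7-C3 drops to a single bond. In the product, C3 is a stereocentre with one hydrogen, drawn with a defined configuration beside the chlorine-bearing stereocentre. The class is one in which two molecules become one; for both reaction energies the reactant side's energy is taken off the product side's: a difference between the separate, relaxed molecules of the two sides; the level is B3LYP-D3(BJ)/def2-SVP in the gas phase, for geometries and harmonic frequencies too; for the free energies every species is an ideal gas at 1 atm and 298.15 K; the entropy term is minus the temperature times the change of entropy, product side less reactant side, a plus sign for entropy lost. The correction of this step is +16.5 kcal/mol: its reaction energy is -30.8 kcal/mol in electronic energy and -14.3 kcal/mol in free energy. +13.8 kcal/mol is the entropy term by itself: two freely moving molecules have become one, which trades translation and rotation for vibration; zero-point energy and thermal enthalpy account for the other +2.7 kcal/mol of the correction. Taking every class together, over 30,148 computed steps in which two molecules become one, none larger than 28 non-hydrogen atoms, the corrections centre on a median of +18.1 kcal/mol, with four in five between +16.0 kcal/mol and +19.8 kcal/mol; where no class is known, the rule by the count of molecules serves: add 18.1 kcal/mol to the electronic reaction energy and keep a margin of 2.1 kcal/mol. The margin is too narrow for some kinds of joining, though, whose correction is only about 15 kcal/mol. Within the class, over 70 counted steps, the correction has its median at +16.3 kcal/mol; +15.0 kcal/mol to +16.9 kcal/mol holds four of five; the step told here stands inside that range. Knowing the class sharpens the estimate: add 16.3 kcal/mol to the electronic reaction energy of a further step to reach the one in free energy, margin 1.3 kcal/mol (that range's widest reach from the median: at least four in five of the counted corrections are inside that margin); it is the correction's spread that the margin measures: how accurate the reaction energy is at this level is another matter. On this step, by the count of molecules alone, -30.8 kcal/mol plus 18.1 kcal/mol gives -12.7 kcal/mol, which lies 1.6 kcal/mol from the computed -14.3 kcal/mol: inside the count's margin of 2.1 kcal/mol. The class's rule, worked likewise: -30.8 kcal/mol plus 16.3 kcal/mol gives -14.5 kcal/mol, and that lies 0.2 kcal/mol from the computed -14.3 kcal/mol, inside the class's margin of 1.3 kcal/mol; the nearer estimate is the class's.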